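`CC(C)(C)[C:8]1=[C:5](C(F)(F)F)[N:2](C)[C:9](=[O:4])[C:3]1=O`

N2 carries a methyl group and is bonded to the carbonyl carbon C9, whose oxygen is O4. Next to C9 stands a second carbonyl carbon, C3, and C3 is bonded to C8, which bears a tert-butyl group. C5 bears a trifluoromethyl group and closes the five-membered ring to N2.

The reaction as drawn is `CC(C)(C)[C:8]1=[C:5](C(F)(F)F)[N:2](C)[C:9](=[O:4])[C:3]1=O>>CC(C)(C)[C:8](=[C:3]=O)/[C:5](C(F)(F)F)=[N:2]/C.[C-:9]#[O+:4]`. As drawn, from left to right, this step is a loss of carbon monoxide from a pyrrole-2,3-dione to an imidoylketene.

In the drawing, N2-C9 and C9-C3 break, and C9 leaves with O4 as `[C-]#[O+]`. N2-C5 rises to a double bond, C3-C8 rises to a double bond, and C8-C5 drops to a single bond, which gives `C/N=C(/C(=C=O)C(C)(C)C)C(F)(F)F`.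

From the structures one would expect the two breaking bonds to differ. The forecaster reasoned that two neighbouring carbonyl carbons would make C9-C3 a weak bond. It thought that donation from the nitrogen lone pair would strengthen N2-C9 as an amide bond. C9-C3 should therefore stretch first while N2-C9 would hang on. The forecaster pictured one transition state followed by a second phase in which N2-C9 would rupture, a path in two stages. It judged the change from ring and amide to the open products to be roughly uphill, so the transition state should come late. The forecaster judged the height of the barrier from other carbonyl extrusions out of cyclic dicarbonyl compounds.

Now the path itself. Unless something else is named, an energy here is an electronic energy at B3LYP-D3(BJ)/def2-SVP in the gas phase, and a barrier is counted from the minimum at the reactant end of the path. The bond orders are of Wiberg's kind, in the IAO basis and the charges are IAO charges.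

The atom to watch is C9, with its bonds to N2 and C3. 26% into the stretch of the path in which the bonds change, the electronic energy at B3LYP-D3(BJ)/def2-SVP in the gas phase stands at 38.7 kcal/mol above the minimum at the reactant end of the path; N2-C9 is 1.80 Å long (bond order 0.63), C9-C3 is 1.75 Å long (0.73).

Where does the transition state lie? The transition state comes at 56% of the stretch of the path in which the bonds change. The blind forecast that the transition state would be late holds: the two breaking bonds have made 69% of their change in bond order at the transition state, on average: by that measure (under 40% early, over 60% late) it is late; where it lies on the way, in per cent of the stretch, is another measure.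

How high is it? The calculation gives a barrier of 47.9 kcal/mol in electronic energy above the minimum at the reactant end of the path at ωB97M-V/def2-TZVP//B3LYP-D3(BJ)/def2-SVP in the gas phase. Beside it stands a barrier of 51.1 kcal/mol in electronic energy above the minimum at the reactant end of the path at B3LYP-D3(BJ)/def2-SVP in the gas phase. The blind forecast of 33.0 kcal/mol for the barrier in electronic energy above the minimum at the reactant end of the path at B3LYP-D3(BJ)/def2-SVP in the gas phase lies 18.1 kcal/mol under the calculated value.

Do the two breaking bonds change together or one after the other? The blind forecast that C9-C3 would change before N2-C9 along the path does not hold: along the path C9-C3 lags behind N2-C9. N2-C9 is half changed at 29% of the stretch of the path in which the bonds change, and C9-C3 is half changed at 50% of that stretch.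

The shape of the whole change comes next. The blind forecast that the path would run in two stages does not hold: along the path the bonds change in one stage.

Then back to C9 and its neighbours N2 and C3. 74% into the stretch of the path in which the bonds change, the electronic energy at B3LYP-D3(BJ)/def2-SVP in the gas phase stands at 49.2 kcal/mol above the minimum at the reactant end of the path; N2-C9 is 2.32 Å long (bond order 0.15), C9-C3 is 2.31 Å long (0.17).

At 74% of that stretch the path is not yet at its end: the energy there lies 13.5 kcal/mol above the minimum at the product end of the path. The step has a 35.7 kcal/mol reaction energy in electronic energy between the minima at the two ends of the path at B3LYP-D3(BJ)/def2-SVP in the gas phase. With the geometries unchanged, a better level, ωB97M-V/def2-TZVP, gives this step a reaction energy of +26.6 kcal/mol.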